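I read the groups on the reacting atoms off the drawing: `c1(C)oc(-c2ccccc2)nc1CCOc1cc2c([C@H](CC2)[CH:6]C)cc1.[CH2:8]=[CH:5]C(=O)OC>>c1(OCCc2nc(-c3ccccc3)oc2C)cc2CC[C@@H](c2cc1)[C@H:6]([CH2:8][CH:5]C(=O)OC)C`. C6 carries one hydrogen, a methyl group and a ring carbon. That ring carbon belongs to a five-membered ring fused to a benzene ring. Elsewhere the substrate carries an oxazole ring with a phenyl group, joined through an ether chain. None of that is bonded to a reacting atom, so I set it aside. In the methyl acrylate, C5 carries the ester group and one hydrogen. C8 is a methylene end with two hydrogens.

Now the bonds. C6-C8 forms. C8-C5 becomes single. In the product the radical centre sits on C5, next to the ester group. As drawn, the step is an addition of a carbon radical to an alkene with an acceptor group.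

I have two questions. How close are C6 and C8 at the saddle point? And how much has C8-C5 stretched there? I take the saddle point: it shows a C6-C8 separation of 2.34 Å at the saddle and a C8-C5 distance of 1.35 Å at the saddle. I set that beside the reactant, which has a C8-C5 length of 1.33 Å at the path's reactant end. The product has a C8-C5 distance of 1.48 Å at the product end, along with a C6-C8 length of 1.55 Å at the product end of the path.

Now I need an energy, and I fix its terms: counting starts at the complex of both partners, with gas-phase electronic energy. Behind the geometries and energies stands OrbMol v2, a neural network potential. How high is the step? The calculation yields a barrier that comes to 3.0 kcal/mol. And where does the step land? I note a reaction energy of -28.0 kcal/mol from one end of the path to the other. One conformer and arrangement of the partners was followed, and a lower one may exist. The potential stands in for ωB97M-V with def2-TZVPD.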